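`CCC(C)(C)[C:1]#[CH:2].C[BH:3]C>>CCC(C)(C)/[CH:1]=[CH:2]/[B:3](C)C`

`CC(C)(Cl)[C:1]#[CH:2].C[BH:3]C>>CC(C)(Cl)/[CH:1]=[CH:2]/[B:3](C)C`

The two reactions shown share their class: either one, taken from left to right as drawn, is a hydroboration of an alkyne by a free monomeric borane, boron and hydrogen adding to one side over four centres.

One group separates the two structures: the ethyl member carries an ethyl group where the chloro member carries a chlorine atom. In each reaction the left-hand side holds two separate molecules, a terminal alkyne and dimethylborane, and the right-hand side holds one, an alkenylborane. In the alkyne, C2 is the end carbon with its own hydrogen, and C1 is the inner carbon of the triple bond. In the borane, B3 bears two methyl groups and H3. The right-hand side has two bonds that the left-hand side lacks, C2-B3 and C1-H3, and B3-H3 is gone from it. C2-C1 is a triple bond on the left-hand side and a double bond on the right-hand side. The boron therefore stands on the end carbon C2 in the product, and the former H3 stands on the inner carbon C1. The changed group stands on the carbon joined to C1, a carbon that also bears two methyl groups, so it is one atom removed from C1 on each side of both reactions.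

One definition serves both members: right-hand side less left-hand side, taken between the separate, relaxed molecules of the two sides; the structures of reactants and products were optimised once, at B3LYP-D3(BJ)/def2-SVP, and both levels use them; what is compared throughout is the electronic reaction energy in the gas phase; lower means more negative or less positive, and a lower member is named only where the two differ by more than 1.0 kcal/mol. At M06-2X/def2-TZVP the reaction energy of the ethyl member is -48.3 kcal/mol and that of the chloro member -51.5 kcal/mol; the chloro member's reaction energy is the lower of the two, by 3.2 kcal/mol. At ωB97M-V/def2-TZVP the ethyl member shows a reaction energy of -50.2 kcal/mol, the chloro member one of -53.2 kcal/mol: a difference of 3.0 kcal/mol, and the chloro member lies lower. Run the chloro member's reaction forwards and the ethyl member's backwards, on paper: the energy of that exchange is the chloro member's reaction energy less the ethyl member's. Between M06-2X/def2-TZVP and ωB97M-V/def2-TZVP the shifts in reaction energy are -1.9 kcal/mol for the ethyl member, -1.7 kcal/mol for the chloro member; the difference between the two changes by 0.2 kcal/mol, from -3.2 kcal/mol to -3.0 kcal/mol. For this class the count runs over 90 pairs, which draw on 68 reactions: one reaction energy shifts by 1.8 kcal/mol and a pair's difference by 0.2 kcal/mol (median sizes); in eight pairs out of ten the difference changes by 0.4 kcal/mol at most; 56 pairs can be ranked at M06-2X/def2-TZVP, and at ωB97M-V/def2-TZVP the ranking is unchanged in 56, reversed in none and lost, as too close, in none; this pair was itself counted for the class. On a further pair from this class, take the difference as it stands at M06-2X/def2-TZVP and use that value at ωB97M-V/def2-TZVP: eight pairs out of ten stay within 0.4 kcal/mol; in 56 of the 56 ranked pairs the lower member stays the same; for a single reaction energy the median shift is 1.8 kcal/mol: at least twice a difference's 0.2 kcal/mol; the 0.4 kcal/mol reflects how the differences scatter, not how accurate either level is. This pair: a change of 0.2 kcal/mol in the difference, within the 0.4 kcal/mol that covers eight pairs in ten; at M06-2X/def2-TZVP as at ωB97M-V/def2-TZVP, the lower reaction energy belongs to the chloro member.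

How often such an estimate holds was counted on some computed cases of the class; for further cases it may hold less often.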